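`C[Si](C)(C)/[CH:6]=[CH:1]/[CH:4]=[CH:3]\[CH:7]=[C:11](\Cl)[CH3:10]`

The question: how high is the barrier of the step below at each level of theory applied to its structures?

The methyl carbon C10 sits on C11, which also bears the chlorine, and the trimethylsilyl group sits on C6 at the other end of the chain. Between these ends lie C7, C3, C4 and C1. The step is drawn as `C[Si](C)(C)/[CH:6]=[CH:1]/[CH:4]=[CH:3]\[CH:7]=[C:11](\Cl)[CH3:10]>>C[Si](C)(C)[CH2:6]/[CH:1]=[CH:4]\[CH:3]=[CH:7]/[C:11](Cl)=[CH2:10]`. The atom H10 moves from C10 to C6: the H10-C10 bond breaks and the H10-C6 bond forms. Along the chain, C10-C11, C7-C3 and C4-C1 each rise to a double bond. C11-C7, C3-C4 and C1-C6 each drop to a single bond. The step drawn here, read from left to right, is a [1,7]-sigmatropic hydrogen shift.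

The saddle point and the minima on both sides were optimised at B3LYP-D3(BJ)/def2-SVP in the gas phase, and every other level is a single point on those structures. How high is the barrier at the level of the optimisation? What do the two single points give? How far does each of them lie from the first value?

Unless something else is named, an energy here is an electronic energy at B3LYP-D3(BJ)/def2-SVP in the gas phase, and a barrier is counted from the reactant at its lowest located minimum. For this step the calculation arrives at a barrier in electronic energy above the reactant at its lowest located minimum at B3LYP-D3(BJ)/def2-SVP in the gas phase that comes to 23.7 kcal/mol. The first single point yields a barrier in electronic energy above the reactant at its lowest located minimum at B3LYP/def2-SVP//B3LYP-D3(BJ)/def2-SVP in the gas phase that comes to 27.9 kcal/mol. The second single point yields a barrier in electronic energy above the reactant at its lowest located minimum at M06-2X/6-31G(d)//B3LYP-D3(BJ)/def2-SVP in the gas phase that comes to 27.8 kcal/mol.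

Now the reaction energies, product against reactant. The level of the optimisation has a reaction energy in electronic energy between the separate, relaxed molecules of the two sides at B3LYP-D3(BJ)/def2-SVP in the gas phase that comes to 4.5 kcal/mol. The first single point delivers a reaction energy in electronic energy between the separate, relaxed molecules of the two sides at B3LYP/def2-SVP//B3LYP-D3(BJ)/def2-SVP in the gas phase that comes to 7.1 kcal/mol. The second single point delivers a reaction energy in electronic energy between the separate, relaxed molecules of the two sides at M06-2X/6-31G(d)//B3LYP-D3(BJ)/def2-SVP in the gas phase that comes to 5.9 kcal/mol.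

Last come the shifts of the barrier. As to the dispersion term, at B3LYP-D3(BJ)/def2-SVP, in electronic energy, the D3(BJ) dispersion term lowers the barrier, counted from the reactant at its lowest located minimum, by 4.2 kcal/mol. Turning to the second single point, going from B3LYP-D3(BJ)/def2-SVP to M06-2X/6-31G(d)//B3LYP-D3(BJ)/def2-SVP, in electronic energy in the gas phase, raises the barrier, counted from the reactant at its lowest located minimum, by 4.0 kcal/mol.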